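`CC(C)(c1ccncc1)[C:9]#[CH:3].C[S:5][OH:2]`

Which bonds have to be made and which broken, among C3-H2, C9-S5 and O2-H2, in `CC(C)(c1ccncc1)[C:9]#[CH:3].C[S:5][OH:2]>>CC(C)(c1ccncc1)[C:9](=[CH2:3])[S@@:5](C)=[O:2]`?

The step drawn here, read from left to right, is a syn addition of a sulfenic acid to an alkyne over five centres, giving the vinyl sulfoxide.

C3-H2 and C9-S5 are the two bonds to be made, and O2-H2 is the one to be broken.

What does each molecule bring to the reacting atoms? One molecule is a terminal alkyne. C3 is its end carbon and bears one hydrogen. C9 bears a quaternary carbon, which carries two methyl groups and a pyridine ring, joined through the ring carbon opposite the ring nitrogen. The other molecule, `C[S:5][OH:2]`, is the sulfenic acid. S5 bears a methyl group and O2, and O2 bears H2.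

What is new in the product? C3 is now a methylene end, bearing the former H2 beside its original hydrogen. C9 now bears S5. C3-C9 is drawn triple in the alkyne and double in the product. S5 bears the methyl group, C9 and a double bond to O2, and it is drawn as a stereocentre.

Harmonic frequencies, geometries and energies all come from B3LYP-D3(BJ)/def2-SVP, gas phase; both barriers are heights above the separated molecules; throughout this class two molecules meet at the saddle point. A barrier with zero-point energy is the electronic barrier plus the change in the energy that vibrations retain at absolute zero. This step's barrier is 3.7 kcal/mol in electronic energy and 2.6 kcal/mol with zero-point energy: a correction of -1.1 kcal/mol. A median correction of -1.3 kcal/mol comes from 338 counted steps of the class; the range -1.6 kcal/mol to -0.7 kcal/mol covers four of five; the step told here lies inside that range. Take 1.3 kcal/mol off a further step's electronic barrier to estimate its barrier with zero-point energy; of the class's counted steps at least four in five lay within the margin, 0.6 kcal/mol. Applied here the rule yields 2.4 kcal/mol, the calculation 2.6 kcal/mol; that leaves 0.2 kcal/mol, which is inside the margin.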